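The forecaster saw the drawn structures, the bonds that change, the level and the medium, and it saw no number from the calculation. The step as drawn is `C[C@]1([Si](C)(C)C)C[C@H:4]2[CH:6]=[N:9][C@@H:7]1[N:8]=[N:1]2>>C[C@]1([Si](C)(C)C)C[CH:4]=[CH:6][N:9]=[CH:7]1.[N:1]#[N:8]`. The step drawn here, read from left to right, is a retro-Diels-Alder loss of dinitrogen from the bicyclic adduct of an azine and an alkene.

I read the reactant the way I read any drawing on the bench, atom by atom. C4 and C7 are the two bridgehead carbons, and three bridges join them. One is the azo bridge, with N1 double-bonded to N8. One is the imine bridge, with C6 double-bonded to N9. The third runs from C4 through a methylene carbon to a quaternary carbon on C7, and that quaternary carbon carries a methyl group and a trimethylsilyl group. Each bridge has two atoms. Every ring of the cage has six members.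

Two bonds break, C4-N1 and N8-C7, and the azo bridge leaves as dinitrogen, with N1-N8 rising to a triple bond. In the remaining ring, C4-C6 rises to a double bond, N9-C6 drops to a single bond and C7-N9 rises to a double bond.

The forecaster reasoned that the loss of dinitrogen should make the step strongly downhill. It expected an early transition state on that account, with the two carbon-nitrogen bonds stretched only moderately. The forecaster thought the imine bridge should take up developing electron density and make the loss of nitrogen easy. From this it guessed a figure for the barrier. The forecaster argued that the two breaking bonds should differ. The forecaster reasoned that the lone pair of N9 should stabilise electron deficiency developing at C7. C4 should have no such neighbour. It therefore expected N8-C7 to be a little longer than C4-N1 at the transition state.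

Now the calculated path, from the cage to the two products. The path has a single stage, and its saddle point has a single imaginary frequency of 510i cm-1. For the two breaking bonds the calculation has a C4-N1 distance of 1.51 Å at the reactant end of the path and an N8-C7 distance of 1.51 Å.

The optimised transition state has a C4-N1 distance of 1.84 Å at the transition state. The forecast of 2.05 Å for C4-N1 was 0.21 Å too long. The other bond in the same structure shows an N8-C7 distance of 1.78 Å. The forecast of 2.15 Å for N8-C7 was 0.37 Å too long. The guess that N8-C7 would be a little longer than C4-N1 did not hold: it is slightly shorter. The motion across the saddle point involves both bonds: C4-N1 makes up 55% of the stretching of the two breaking bonds in the imaginary mode, and N8-C7 makes up 45% of the stretching of the two breaking bonds in the imaginary mode.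

Distances say where the atoms are, and a chemist also wants to know how much of each bond is left. The bond orders are of Wiberg's kind, in the IAO basis and the charges are IAO charges, at B3LYP-D3(BJ)/def2-SVP. The two carbon-nitrogen bonds come out with a C4-N1 bond order of 0.57 at the transition state and an N8-C7 bond order of 0.60. Between the two departing nitrogens the structure has an N1-N8 bond order of 2.32. Around the remaining ring it has a C4-C6 bond order of 1.25, a C7-N9 bond order of 1.25 and an N9-C6 bond order of 1.58.

How far have the two breaking bonds come? C4-N1 has covered 39% of the way to its product bond order, and N8-C7 has covered 36% of the way to its product bond order. The two breaking bonds have made 37% of their change in bond order on average, with a synchronicity of 0.96 at the transition state. At the transition state, C4-N1 and N8-C7 are about equally far along. As for where the saddle point lies on the path, the blind forecast that the transition state would be early holds: the transition state is early.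

That leaves the energies. What follows is electronic energy at ωB97M-V/def2-TZVP on geometries from B3LYP-D3(BJ)/def2-SVP in the gas phase wherever nothing else is named, with each barrier counted from the reactant at its lowest located minimum. Across the whole step, from the cage to the ring and dinitrogen, the calculation has a reaction energy of -34.8 kcal/mol in electronic energy between the separate, relaxed molecules of the two sides at ωB97M-V/def2-TZVP//B3LYP-D3(BJ)/def2-SVP in the gas phase.

Solvent was tried as well, once in a nonpolar medium and once in a polar one. Going from the gas phase to the SMD (solvation model based on density) continuum model of toluene at B3LYP-D3(BJ)/def2-SVP, in electronic energy, raises the barrier, counted from the reactant at its lowest located minimum, by 1.2 kcal/mol. Going from the gas phase to the SMD (solvation model based on density) continuum model of acetonitrile at B3LYP-D3(BJ)/def2-SVP, in electronic energy, raises the barrier, counted from the reactant at its lowest located minimum, by 2.2 kcal/mol.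

The barrier itself comes next, across the density functionals tried. The barrier in electronic energy above the reactant at its lowest located minimum in the gas phase, always with the saddle point and the minima on both sides as optimised at B3LYP-D3(BJ)/def2-SVP, comes to 6.9 kcal/mol at B3LYP-D3(BJ)/def2-SVP, 6.7 kcal/mol at B3LYP-D3(BJ)/6-31G(d), 9.6 kcal/mol at M06-2X/6-31G(d), 10.2 kcal/mol at ωB97X-D/def2-TZVP and 10.0 kcal/mol at ωB97M-V/def2-TZVP. The blind forecast of 27.0 kcal/mol for the barrier in electronic energy above the reactant at its lowest located minimum at ωB97M-V/def2-TZVP//B3LYP-D3(BJ)/def2-SVP in the gas phase was 17.0 kcal/mol too high.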